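The reactant `[CH2:9]=[CH:1][O:8][CH2:4]/[CH:6]=[CH:2]/c1cccc(C(F)(F)F)c1` carries a benzene ring on C2, and that ring has a trifluoromethyl group in the meta position. C2 is doubly bonded to C6, C6 is joined to the methylene carbon C4, and C4 holds the ether oxygen O8. On its other side O8 bears a vinyl group, made of C1 and its methylene end C9. The step as drawn is `FC(F)(F)c1cccc(/[CH:2]=[CH:6]/[CH2:4][O:8][CH:1]=[CH2:9])c1>>FC(F)(F)c1cccc([C@H:2]([CH2:9][CH:1]=[O:8])[CH:6]=[CH2:4])c1`.

As drawn, from left to right, this step is a Claisen-type [3,3]-sigmatropic rearrangement of an allyl vinyl or allyl aryl ether, sulfide or amine.

Which bonds change? C9-C2 forms and O8-C4 breaks. C1-O8 rises to a double bond, and so does C4-C6, while C9-C1 and C6-C2 each drop to a single bond. In the optimised transition state the reacting atoms form a ring of six atoms, in a boat shape.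

How high is the barrier of this one saddle point? From which point is the climb counted? What do other levels of theory give for the same structures? Throughout, the level is ωB97M-V/def2-TZVP//B3LYP-D3(BJ)/def2-SVP in the gas phase, the energies are given in electronic energy and a barrier is counted from the reactant at its lowest located minimum, unless something else is named. The step has a barrier that comes to 38.2 kcal/mol in electronic energy above the reactant at its lowest located minimum at ωB97M-V/def2-TZVP//B3LYP-D3(BJ)/def2-SVP in the gas phase.

Does the number depend on the starting point of the count? One molecule rearranges here, so no separated partners enter the question. The minimum at the reactant end of the path is a starting point of its own. Counted from there, the step has a barrier that comes to 37.3 kcal/mol in electronic energy above the minimum at the reactant end of the path at ωB97M-V/def2-TZVP//B3LYP-D3(BJ)/def2-SVP in the gas phase.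

What happens when the structures stay and the level of theory changes? One set of structures, the saddle point and the minima on both sides as optimised at B3LYP-D3(BJ)/def2-SVP, gives a barrier in electronic energy above the reactant at its lowest located minimum in the gas phase of 31.9 kcal/mol at B3LYP-D3(BJ)/def2-SVP, 29.9 kcal/mol at B3LYP-D3(BJ)/6-31G(d), 39.8 kcal/mol at ωB97X-D/def2-SVP and 38.2 kcal/mol at ωB97M-V/def2-TZVP.

How large is each shift against the level of the geometries themselves? On the one hand, in electronic energy in the gas phase, the change from B3LYP-D3(BJ)/def2-SVP to B3LYP-D3(BJ)/6-31G(d)//B3LYP-D3(BJ)/def2-SVP lowers the barrier, counted from the reactant at its lowest located minimum, by 2.0 kcal/mol. On the other hand, in electronic energy in the gas phase, the change from B3LYP-D3(BJ)/def2-SVP to ωB97X-D/def2-SVP//B3LYP-D3(BJ)/def2-SVP raises the barrier, counted from the reactant at its lowest located minimum, by 7.9 kcal/mol.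

Where does the step lead? In the product `[CH2:4]=[CH:6][C@@H:2]([CH2:9][CH:1]=[O:8])c1cccc(C(F)(F)F)c1`, C2 bears the benzene ring, a vinyl group made of C6 and C4, and the chain from C9 to the aldehyde carbon C1. The step has a reaction energy that comes to -11.2 kcal/mol in electronic energy between the minima at the two ends of the path at B3LYP-D3(BJ)/def2-SVP in the gas phase. It also has a reaction energy that comes to -13.3 kcal/mol in electronic energy between the minima at the two ends of the path at ωB97M-V/def2-TZVP//B3LYP-D3(BJ)/def2-SVP in the gas phase.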